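`CS[C:3](=[S:5])[O:9][c:2]1ccccc1>>CS[C:3]([S:5][c:2]1ccccc1)=[O:9]`

`COC(=O)c1cc[c:2]([O:9][C:3](SC)=[S:5])cc1>>COC(=O)c1cc[c:2]([S:5][C:3](SC)=[O:9])cc1`

Read from left to right, both reactions drawn here are of one class: each is a 1,3 shift of an aryl group from oxygen to sulfur in O-aryl thiono compounds.

The single change between the two structures lies on the benzene ring: the hydrogen member has a hydrogen atom on the ring carbon para to C2, and the methoxycarbonyl member has a methoxycarbonyl group on that carbon. This carbon is three ring bonds from C2, and the changed group stands neither on C2 nor on a ring carbon adjacent to C2. The methoxycarbonyl group is joined to the ring through its carbonyl carbon and keeps all its bonds as drawn. In each reactant, the ring carbon C2 is bonded to O9, and O9 is bonded to C3. Besides O9, C3 carries a double bond to S5 and a single bond to the sulfur of a methylsulfanyl group. In both reactions, C2-S5 forms and C2-O9 breaks. The C3-S5 bond drops to a single bond, and O9-C3 rises to a double bond. Each product is a carbonyl compound in which C3 stands between two sulfur atoms, S5 and the methylsulfanyl sulfur. The product of the hydrogen member has an unsubstituted phenyl group on S5, and the product of the methoxycarbonyl member has a phenyl group with the methoxycarbonyl group para to C2.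

Both levels use one set of geometries, optimised at B3LYP-D3(BJ)/def2-SVP; two barriers that lie 1.0 kcal/mol or less apart count as too close to call; both members' barriers are counted from the reactant at its lowest located minimum; the barriers are given in electronic energy, in the gas phase. At B3LYP-D3(BJ)/def2-SVP the barrier is 40.4 kcal/mol for the hydrogen member and 38.7 kcal/mol for the methoxycarbonyl member: the methoxycarbonyl member has the lower barrier, by 1.7 kcal/mol. The barriers at B3LYP-D3(BJ)/def2-TZVP are 38.1 kcal/mol for the hydrogen member and 36.3 kcal/mol for the methoxycarbonyl member: the methoxycarbonyl member has the lower barrier, by 1.8 kcal/mol. The hydrogen member's barrier moves by -2.3 kcal/mol from B3LYP-D3(BJ)/def2-SVP to B3LYP-D3(BJ)/def2-TZVP, the methoxycarbonyl member's by -2.4 kcal/mol: the gap (the methoxycarbonyl member's barrier less the hydrogen member's) goes from -1.7 kcal/mol to -1.8 kcal/mol and so moves by 0.1 kcal/mol. Over 160 counted pairs, made of 145 reactions of this class, a single barrier moves by a median of 2.2 kcal/mol, the gap of a pair by a median of 0.1 kcal/mol, signs left aside; eight of ten gaps stay within 0.3 kcal/mol; taken over the 41 pairs whose gap is called at B3LYP-D3(BJ)/def2-SVP: the same order at B3LYP-D3(BJ)/def2-TZVP in 37, the other order in none, too close to call in 4; the class's count takes in this pair too. With a further pair of the class in view, what the gap is at B3LYP-D3(BJ)/def2-SVP serves as the estimate at B3LYP-D3(BJ)/def2-TZVP, and eight of ten stay within 0.3 kcal/mol of that; against a gap's 0.1 kcal/mol, a barrier's own median move is 2.2 kcal/mol: twice as much or more; these numbers are on the change of level alone, not on how true either level is. Worked on this pair: a move of 0.1 kcal/mol, within the allowance of 0.3 kcal/mol; the order of the two holds, with the methoxycarbonyl member the lower at B3LYP-D3(BJ)/def2-SVP as at B3LYP-D3(BJ)/def2-TZVP.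

How often such an estimate holds was counted on some computed cases of the class; for further cases it may hold less often.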